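`CC[N-:7]/[N+:4](C)=[N:3]/C.N#CC[C:1]#[CH:8]>>CC[N:7]1[N:4](C)[N:3](C)[C:1](CC#N)=[CH:8]1`

`C/[N:3]=[N+:4](\C)[N-:7]C(=O)C(F)(F)F.N#CC[C:1]#[CH:8]>>C[N:3]1[N:4](C)[N:7](C(=O)C(F)(F)F)[CH:8]=[C:1]1CC#N`

Read from left to right, both reactions drawn here are of one class: each is a 1,3-dipolar cycloaddition of an azimine to an alkyne.

Common to the ethyl member and the trifluoroacetyl member are the alkyne and the three-nitrogen chain of the azimine. The alkyne is terminal: C8 carries a hydrogen, and C1 carries a methylene group that ends in a cyano group. In the azimine the chain runs N3, N4, N7. N3 and N4 each bear a methyl group and are joined by a double bond; N4 carries the formal positive charge and N7 the formal negative charge. In both members two bonds form, N3-C1 and N7-C8, and no bond is drawn as breaking. N3-N4 drops to a single bond, and the C1-C8 triple bond is drawn as a double bond in the product. The one group that is changed stands directly on N7, an atom that gains a bond: an ethyl group in the ethyl member, and in the trifluoroacetyl member a trifluoroacetyl group, attached through its carbonyl carbon. Each product is a five-membered ring of three nitrogen atoms and two carbon atoms, with a carbon-carbon double bond. The ring keeps both methyl groups, the hydrogen and the cyano-bearing methylene group, and it carries the ethyl or trifluoroacetyl group on N7.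

No lower barrier is named where the two lie within 1.0 kcal/mol; the geometries come from the gas phase for both media; the barriers are given in electronic energy, all of them at B3LYP-D3(BJ)/def2-SVP; both members' barriers are counted from the separated molecules. In the gas phase the calculation gives 11.2 kcal/mol for the ethyl member and 4.6 kcal/mol for the trifluoroacetyl member; the gap is 6.6 kcal/mol, and the lower barrier is the trifluoroacetyl member's. The barriers in a conductor-like polarizable continuum model of acetonitrile are 15.9 kcal/mol for the ethyl member and 11.8 kcal/mol for the trifluoroacetyl member; between the two lies a gap of 4.1 kcal/mol, the trifluoroacetyl member being the lower. The change from the gas phase to the conductor-like model of acetonitrile moves the ethyl member's barrier by +4.7 kcal/mol and the trifluoroacetyl member's by +7.2 kcal/mol; the gap between the two, counted as the trifluoroacetyl member's barrier less the ethyl member's, changes from -6.6 kcal/mol to -4.1 kcal/mol, by 2.5 kcal/mol. For the 354 pairs counted in this class, which 297 reactions make up, a barrier's move has a median size of 3.7 kcal/mol, a gap's move one of 1.1 kcal/mol, and eight of ten gaps move by no more than 2.1 kcal/mol; where the gap is called in the gas phase, in 213 pairs, the order holds in the conductor-like model of acetonitrile in 173, turns in 2 and is too close to call in 38; the class's count takes in this pair too. For a further pair of this class, carry the gap over from the gas phase to the conductor-like model of acetonitrile unchanged and allow 2.1 kcal/mol, which covers eight cases of ten; a single barrier is another matter: its median move, 3.7 kcal/mol, is at least twice the gap's, 1.1 kcal/mol; these numbers are on the change of medium alone, not on how true the continuum model is. Here the gap moves by 2.5 kcal/mol, which is beyond the allowance of 2.1 kcal/mol; and the order stands: the lower barrier is the trifluoroacetyl member's in the gas phase and in the conductor-like model of acetonitrile.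

How often such an estimate holds was counted on some computed cases of the class; for further cases it may hold less often.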